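What happens to the atoms of this four-membered ring when it comes apart, and what barrier belongs to that step?

Take the groups as drawn in `CC(C)(C)[C@@H:5]1[O:1][C:7](=O)[C:8]1(C)C>>CC(C)(C)[CH:5]=[O:1].C[C:8](C)=[C:7]=O`: C5 carries a tert-butyl group and one hydrogen, C8 carries two methyl groups, and C7 carries a carbonyl oxygen.

The step drawn here, read from left to right, is a [2+2] cycloreversion of a beta-lactone to a ketene and a carbonyl compound.

Let us go through the reactant slowly, atom by atom. `CC(C)(C)[C@@H:5]1[O:1][C:7](=O)[C:8]1(C)C` is a single molecule with a four-membered ring, and that ring runs from C5 to O1, on to C7, on to C8 and back to C5. O1 is the ring oxygen, joined to C5 on one side and to C7 on the other. Together with C7 and its carbonyl oxygen, O1 forms the ester group of the lactone. C8 stands between C7 and C5; with its two methyl groups it is a quaternary carbon and bears no hydrogen. C5 is the one stereocentre in the drawing.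

Now the changes, and there are four of them, all among the ring atoms. Two ring bonds lie opposite each other: C8-C5 breaks, and O1-C7 breaks. With those two bonds gone, the one molecule is two molecules. The bonds of the tert-butyl group and of the methyl groups stay as drawn.

One of the two new molecules is the aldehyde `CC(C)(C)[CH:5]=[O:1]`: C5-O1 rises to a double bond, and C5 still bears its hydrogen and its tert-butyl group. The other is the ketene `C[C:8](C)=[C:7]=O`: C8-C7 rises to a double bond, C7 now bears two double bonds, one to C8 and one to its oxygen, and C8 bears its two methyl groups.

Counted from the reactant at its lowest located minimum; in this class one molecule passes through the saddle point; all at B3LYP-D3(BJ)/def2-SVP, geometries and harmonic frequencies too, as an ideal gas at 298.15 K and 1 atm. The Gibbs free energy of activation is the electronic barrier plus the changes in zero-point energy and thermal enthalpy, plus the entropy term, which is minus the temperature times the change in entropy. A correction of -3.7 kcal/mol leads from 55.2 kcal/mol in electronic energy to 51.5 kcal/mol in free energy. The entropy term alone comes to -0.8 kcal/mol: a single molecule keeps its translation and nearly all its rotation on the way to the saddle point. In the 166 reactions counted for this class the median correction is -3.4 kcal/mol, four in five from -4.2 kcal/mol to -2.7 kcal/mol; here it lies inside that range. A margin of 0.8 kcal/mol around the electronic barrier less 3.4 kcal/mol took in at least four in five of these reactions: keep it for a further reaction. Here: 51.8 kcal/mol with the median correction, 51.5 kcal/mol by the calculation: 0.3 kcal/mol apart, inside the margin.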